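`O=[S:7]1(=O)[CH2:3][CH:9]=[CH:2][C@@H:6]1c1ccco1`

C3-S7 and C6-S7 are the two bonds that have to break in `O=[S:7]1(=O)[CH2:3][CH:9]=[CH:2][C@@H:6]1c1ccco1>>O=[S:7]=O.c1coc(/[CH:6]=[CH:2]\[CH:9]=[CH2:3])c1`, and no bond has to be made between atoms that start out apart. Every other change happens between carbons that are already joined. The starting material is a five-membered ring of S7, C3, C9, C2 and C6. S7 sits between C3 and C6 and carries two oxygens, each drawn with a double bond. C3 is a plain methylene carbon. C6 carries one hydrogen and a furan ring, joined through the furan carbon next to its oxygen, and it is the one stereocentre of the molecule. C9 and C2 carry one hydrogen each and share the only double bond of the five-membered ring.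

Now push the arrows around that ring. C3-S7 breaks and C3-C9 rises to a double bond. C6-S7 breaks and C2-C6 rises to a double bond. C9-C2 drops to a single bond. What leaves is the sulfur with its two oxygens, the small neutral molecule sulfur dioxide. What stays is an open chain of four carbons, C6, C2, C9 and C3, with a double bond at each end and a single bond in the middle. C3 is now the terminal methylene group of that chain. C6 keeps its hydrogen and its furan ring and is a stereocentre no longer. The product as drawn has the furan ring and C9 on the same side of the C2-C6 double bond.

All of these changes belong to one step, so there is one saddle point to ask about. How high does it stand above the ring?

No structure was relaxed in a solvent: each number there rests on single points at the gas-phase geometries and is set against the gas phase; energies are electronic, at B3LYP-D3(BJ)/def2-SVP, the barrier counted from the minimum at the reactant end of the path; 0.5 kcal/mol or less counts as about the same. In the calculation, this loss of sulfur dioxide from the ring faces a barrier of 17.0 kcal/mol in the gas phase. Acetonitrile raises the barrier by 1.4 kcal/mol in the conductor-like model and raises it by 1.3 kcal/mol in SMD. Toluene raises the barrier by 0.9 kcal/mol in the conductor-like model and raises it by 0.5 kcal/mol in SMD: the second counts as about the same as in the gas phase. Between the two solvents in the conductor-like model the barrier differs by 0.5 kcal/mol, which counts as about the same. The charges are IAO charges. The labelled atoms are S7 and the ring carbons C3, C9, C2 and C6: at them C3-S7 and C6-S7 break, C3-C9 rises to a double bond, C2-C6 rises to a double bond, and C9-C2 drops to a single bond. At the transition state the labelled atoms bear 0.60 e less charge, signs aside, than at the reactant end of the path. Of every 100 steps computed alike whose labelled atoms bear over 0.10 e less charge, signs aside, at the transition state, acetonitrile in the conductor-like model lowers the barrier in 31, leaves it about the same in 36 and raises it in 33: this step is one of the 33 with the higher barrier; in SMD acetonitrile raises this step's barrier. On the same geometries the more reliable ωB97M-V/def2-TZVP gives this step a gas-phase barrier of 33.1 kcal/mol.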